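`CC[N+:5](=[CH2:4])[O-:1].C1[CH:6]=[CH:9]1`

The bonds to make are C4-C6 and O1-C9, and both are read off `CC[N+:5](=[CH2:4])[O-:1].C1[CH:6]=[CH:9]1>>CC[N:5]1[CH2:4][C@H:6]2C[C@H:9]2[O:1]1`. The step drawn here, read from left to right, is a 1,3-dipolar cycloaddition of a nitrone to an alkene. The nitrone `[CH2:4]=[N+:5]([O-:1])CC` brings the three atoms C4, N5 and O1: C4 is a methylene carbon double-bonded to N5, N5 carries the ethyl group and a formal positive charge, and O1 carries a formal negative charge. The alkene is cyclopropene, `[CH:9]1=[CH:6]C1`: C6 and C9 are the two doubly bonded carbons of a three-membered ring, each with one hydrogen, and a methylene carbon closes that ring. On the product side stands the neutral bicycle `CC[N:5]1[CH2:4][C@H:6]2C[C@H:9]2[O:1]1`, a five-membered ring of O1, N5, C4, C6 and C9 that shares the bond between C6 and C9 with the three-membered ring. No pair of atoms comes apart: C4-N5 drops to a single bond, and C6-C9 drops to a single bond. In the product, C6 and C9 are drawn as stereocentres. The geometries come from B3LYP-D3(BJ)/def2-SVP and stay the same at both levels; reaction energies are differences between the separate, relaxed molecules of the two sides; all energies are electronic energies in the gas phase. For this step the calculation gives a reaction energy of -51.5 kcal/mol at B3LYP/def2-SVP and of -56.1 kcal/mol at B3LYP-D3(BJ)/def2-SVP; that is a shift of -4.6 kcal/mol. For this class (482 counted steps), the same change of level shifts the reaction energy by -7.4 kcal/mol in the median, by -9.0 kcal/mol to -6.1 kcal/mol in eight of ten; this step, one of those counted, lies over that span. On a further step of the class, the class's rule gives that step's reaction energy at B3LYP-D3(BJ)/def2-SVP as the one at B3LYP/def2-SVP less 7.4 kcal/mol, give or take 1.6 kcal/mol (how far that span reaches from its median); it is the shift's spread that the margin measures: how near either level comes to the true value is another matter. On this step: -51.5 kcal/mol less 7.4 kcal/mol gives -58.9 kcal/mol; the value computed at B3LYP-D3(BJ)/def2-SVP is -56.1 kcal/mol, 2.8 kcal/mol away, outside the margin.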